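`COC(OC)[S@@:3](=O)[O:8][C:4](C)(C)[C:1]#[CH:6]`

Take the ring of five atoms in which the bonds change: S3, O8, C4, C1 and C6. Four of its links exist in the starting material, S3 to O8, O8 to C4, C4 to C1 and C1 to C6, and the fifth, C6 to S3, is the one to be made. The reaction, as drawn, is `COC(OC)[S@@:3](=O)[O:8][C:4](C)(C)[C:1]#[CH:6]>>COC(OC)[S:3](=O)([CH:6]=[C:1]=[C:4](C)C)=[O:8]`.

As drawn, from left to right, this step is a [2,3] rearrangement of a propargyl sulfinate to an allenyl sulfone.

Read the left side like any drawing. S3 holds a carbon bearing two methoxy groups, one doubly bonded oxygen, and O8. O8 links S3 to C4, a carbon with two methyl groups and the alkyne carbon C1. C1 is triply bonded to C6, the end of the alkyne, which carries a hydrogen. On the right, S3 holds the same carbon with its two methoxy groups, two doubly bonded oxygens, one of them O8, and C6. The chain C6, C1, C4 is an allene, with the two methyl groups on C4.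

Two bonds are at stake: C6-S3 forms and C4-O8 breaks. O8 is on S3 on both sides, and O8-S3 is drawn single on the left and double on the right. C1-C4 is drawn single on the left and double on the right, and C6-C1 triple on the left and double on the right. Every one of the five ring atoms has a bond that differs between the two drawings.

Now to the calculation. Unless the sentence names something else, read every energy as electronic energy at B3LYP-D3(BJ)/def2-SVP in the gas phase and every barrier as measured from the minimum at the reactant end of the path. Bond orders are Wiberg bond orders in the IAO basis.

The path is the thing to follow from here, from the reactant end onward, with C6-S3 and C4-O8 as the two bonds to keep an eye on. 3% of the way along the stretch of the path in which the bonds change, the electronic energy at B3LYP-D3(BJ)/def2-SVP in the gas phase lies 16.3 kcal/mol above the minimum at the reactant end of the path; C6-S3 measures 2.69 Å (bond order 0.05), C4-O8 measures 1.52 Å (0.84).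

The next thing a chemist wants from the climb is its top. Where does the transition state lie? The transition state is reached at 36% of the stretch of the path in which the bonds change. Getting over that top costs a barrier that comes to 28.1 kcal/mol above the minimum at the reactant end of the path, in electronic energy at B3LYP-D3(BJ)/def2-SVP in the gas phase. Beside it stands a barrier that comes to 30.7 kcal/mol above the minimum at the reactant end of the path, in electronic energy at ωB97M-V/def2-TZVP//B3LYP-D3(BJ)/def2-SVP in the gas phase.

How far have the bonds come at that top? Judged by how far the bond changes have come at the transition state, 46% on average (under 40% early, over 60% late), the transition state is central; the per cent of the stretch says where it lies on the way, which is another measure. Which of the two drawn bonds has come further there? At the transition state, C4-O8 is further along than C6-S3.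

Do C6-S3 and C4-O8 change together or one after the other? Along the path C4-O8 changes before C6-S3. C4-O8 is half changed at 30% of the stretch of the path in which the bonds change, and C6-S3 is half changed at 52% of that stretch. The path runs in one stage.

Now back to the ring, to C6-S3 and C4-O8 once more. 97% of the way along the stretch of the path in which the bonds change, the electronic energy at B3LYP-D3(BJ)/def2-SVP in the gas phase lies 13.0 kcal/mol above the minimum at the reactant end of the path; C6-S3 measures 1.88 Å (bond order 0.69), C4-O8 measures 2.49 Å (0.04).

From the point at 97% of that stretch the energy has 15.5 kcal/mol yet to fall to the minimum at the product end of the path. The calculation gives a reaction energy of -2.5 kcal/mol between the minima at the two ends of the path, in electronic energy at B3LYP-D3(BJ)/def2-SVP in the gas phase. A basis as small as def2-SVP describes oxidised sulfur poorly. On the same geometries the more reliable ωB97M-V/def2-TZVP gives this step a reaction energy of -13.5 kcal/mol.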